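The silicon atom in `C/[CH:9]=[CH:7]/[CH2:6][SiH2:5]c1ccc([N+](=O)[O-])cc1>>C[C@H:9]([CH:7]=[CH2:6])[SiH2:5]c1ccc([N+](=O)[O-])cc1` must form Si5-C9 and break Si5-C6, passing from one end of the three-carbon chain C6, C7, C9 to the other. In the same step, C6-C7 rises to a double bond and C7-C9 drops to a single bond. The reactant is a silane in which Si5 carries two hydrogens, the methylene carbon C6 and a benzene ring with a nitro group para to silicon. C6 is singly bonded to C7, which bears one hydrogen and is doubly bonded to C9. The double bond is drawn trans, with C6 on C7 and a methyl group on C9 standing on opposite sides of it. C9 bears one hydrogen besides that methyl group. What is new in the product lies at the two ends of the chain: C9 now carries silicon, the methyl group, one hydrogen and C7, and is drawn as a stereocentre of defined configuration, while C6 is a terminal methylene end, bonded to C7 and its two hydrogens alone. As drawn, this reaction is a 1,3-silyl shift of an allylsilane; a card (a summary in numbers, counted over reactions of one class) of that class is counted over 33 such reactions that we have computed ourselves; they all start from an (E)- or (Z)-3-substituted allylsilane with three hydrogens on silicon, an (E)-3-substituted allyldimethylsilane, or an (E)-crotylsilane with two hydrogens and an aryl or tert-butyl group on silicon. Electronic energies throughout, at ωB97M-V/def2-TZVP//B3LYP-D3(BJ)/def2-SVP in the gas phase; barriers are measured from the minimum at the reactant end of the path. The card's median barrier is 47.1 kcal/mol, and eight of ten of its barriers lie between 45.4 kcal/mol and 49.9 kcal/mol. As an estimate for a member left out, the median of the others has a mean absolute error of 1.8 kcal/mol; for 76% of the members it lies within two kcal/mol. The other members' median gives this reaction 47.2 kcal/mol. Computed, this reaction's barrier comes to 45.4 kcal/mol. That lies at the lower edge of the span of the card's middle eight tenths, within 0.1 kcal/mol of that end. By 1.8 kcal/mol the estimate is too high: a miss about as large as the card's mean error, 1.8 kcal/mol. At the saddle point, eight of ten of the card's reactions show Si5-C9 at 2.29 Å to 2.40 Å; estimate 2.36 Å, calculation 2.28 Å; eight of ten of the card's reactions show Si5-C6 at 2.33 Å to 2.49 Å; estimate 2.39 Å, calculation 2.33 Å.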